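Let us read the two drawings before anything else. The alkene `[CH2:6]=[CH:8]C` carries a methyl group on C8, while C6 is the unsubstituted methylene end. The other reactant, `CN(O)[CH:2](N)[OH:9]`, has one carbon that matters, C2. On C2 sit an amino group, a nitrogen that bears a methyl and a hydroxyl group, the hydrogen H2, and the oxygen O9 with its hydrogen H9.

Set beside the products, the bookkeeping is plain. C8-H2 forms and C6-H9 forms, which gives propane. H2-C2 breaks and H9-O9 breaks. C2-O9 rises to a double bond, and C8-C6 drops to a single bond. Two hydrogens are handed from neighbouring atoms of one molecule to neighbouring carbons of the other, so the reacting atoms close a ring of six atoms at the saddle point.

What do we want to know? How far apart do the hydrogens sit from their old and new partners at the saddle point? Do the two events around H9 keep pace with one another? And what does it cost?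

The saddle point and the energies are the RGD1 data set's: electronic energies at B3LYP-D3/TZVP in the gas phase, each side as the set optimised it, each molecule on its own. The set assigned the saddle point to this reaction with a trained classifier and reports no path followed from it at a DFT level. Bond orders (Wiberg, IAO basis) and IAO charges are ours, at B3LYP-D3(BJ)/def2-SVP on the set's geometries.

We take the distances as one set, and the optimised saddle point has lengths of 1.49 Å for C8-H2 and 1.35 Å for C6-H9 and 1.25 Å for H2-C2 and 1.25 Å for H9-O9 at the transition state. The two new bonds to carbon can be held against each other directly: C6-H9 at the transition state, 1.35 Å, is shorter than C8-H2, 1.49 Å.

Now H9, which sits between O9 and C6. On its two bonds, H9-O9 and C6-H9 are about equally far along at the transition state. In shares, H9-O9 stands at 49% of its change in bond order at the transition state, and C6-H9 stands at 47% of its change in bond order. For H2, between C2 and C8, H2-C2 stands at 36% of its change in bond order, and C8-H2 stands at 36% of its change in bond order. How evenly are the changes spread over the ring? The bond orders yield a synchronicity of 0.91 at the transition state. Where does the saddle point stand between the two sides? Here this is a central transition state.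

Only now the energies. For the forward direction the calculation finds a barrier above the separate reactants that comes to 29.8 kcal/mol. Next comes a reaction energy of -37.5 kcal/mol. The way back has a reverse barrier above the separate products that comes to 67.3 kcal/mol.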